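`[CH:4]#[N+:1][CH2-:2].C[C:3]#[C:8]C(F)F`

Two bonds have to form, C4-C3 and C2-C8, and none has to break: `[CH:4]#[N+:1][CH2-:2].C[C:3]#[C:8]C(F)F>>C[C:3]1=[C:8](C(F)F)[CH2:2][N:1]=[CH:4]1`. As drawn, from left to right, this step is a 1,3-dipolar cycloaddition of a nitrile ylide to an alkyne. In the nitrile ylide `[CH:4]#[N+:1][CH2-:2]`, N1 stands in the middle of the three-atom chain and carries the formal plus charge. C2 is a methylene end with the formal minus charge, and C4 bears one hydrogen and is triply bonded to N1. The alkyne `C[C:3]#[C:8]C(F)F` has its triple bond between C3 and C8, with a methyl group on C3 and a difluoromethyl group on C8. C4 pairs with the methyl-bearing C3, and C2 pairs with the difluoromethyl-bearing C8. The product `C[C:3]1=[C:8](C(F)F)[CH2:2][N:1]=[CH:4]1` is a neutral five-membered ring: C3-C8 is now a double bond, N1 and C4 share a double bond, and C2 is a ring methylene. On geometries from B3LYP-D3(BJ)/def2-SVP throughout: electronic energies in the gas phase, with barriers from the complex of the two partners. From B3LYP/def2-SVP to B3LYP-D3(BJ)/def2-SVP this step's barrier goes from 13.4 kcal/mol to 10.9 kcal/mol: by -2.5 kcal/mol. In its class the 61 steps computed alike have a median move of -1.7 kcal/mol; between -2.8 kcal/mol and +0.2 kcal/mol fall eight of ten moves: this step lies inside that span. The allowance is larger than the size of the class's median move, -1.7 kcal/mol, and carries more weight; the class's median added to the barrier at B3LYP/def2-SVP estimates the barrier at B3LYP-D3(BJ)/def2-SVP for a next step computed alike, 1.9 kcal/mol being the allowance: among the steps counted the allowance covered eight of ten or more. Left as they are, this step's two barriers are 2.5 kcal/mol apart; the sum comes to 11.7 kcal/mol with the median, 0.8 kcal/mol away: within the allowance. This step belongs to the 61 steps counted.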